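Azide plus propyne, two ways in; writing this out so I can rebuild it later. Start with the drawing. `N#Cc1ccc([N:7]=[N+:1]=[N-:2])cc1` has a benzene ring on N7, and that ring carries a cyano group para to the azide. N1 is the middle nitrogen with no substituent, and N2 is the bare terminal nitrogen. `C[C:4]#[CH:9]` has a methyl group on C4, while C9 is the alkyne end that bears a hydrogen. So each molecule has one substituted end and one unsubstituted end.

There are two ways to pair those ends. One is the path named substituted carbon at substituted nitrogen: `N#Cc1ccc([N:7]=[N+:1]=[N-:2])cc1.C[C:4]#[CH:9]>>C[c:4]1[n:7](-c2ccc(C#N)cc2)[n:1][n:2][cH:9]1`. Here N7-C4 and N2-C9 form, and the product is `Cc1cnnn1-c1ccc(C#N)cc1`. The other is the path named substituted carbon at terminal nitrogen: `N#Cc1ccc([N:7]=[N+:1]=[N-:2])cc1.C[C:4]#[CH:9]>>C[c:4]1[n:2][n:1][n:7](-c2ccc(C#N)cc2)[cH:9]1`. Here N7-C9 and N2-C4 form, and the product is `C[c:4]1[cH:9][n:7](-c2ccc(C#N)cc2)[n:1][n:2]1`. Each product ring holds five atoms: N7, N1, N2, C4 and C9. In the one product, the methyl and aryl groups sit on neighbouring ring atoms; in the other, C9 lies between them.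

Now the forecast from the structures alone. The forecaster reasoned that the cyano group would make the azide electron-poor. It reasoned that the occupied pi orbital of the alkyne would then interact with the vacant pi orbital of the azide. The forecaster expected that the vacant orbital would have its largest coefficient on N2. The forecaster reasoned that the methyl group would push density toward C9, which would give the occupied orbital its larger coefficient there. Matching these coefficients would mean N2 bonding to C9 and N7 bonding to C4. Placing the methyl group beside the aryl ring should work against that pairing. The forecaster judged that the electronic preference would outweigh this. The forecaster expected that the substituted carbon at substituted nitrogen path would have the lower barrier.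

A note on the convention: what follows is electronic energy at ωB97M-V/def2-TZVP on geometries from B3LYP-D3(BJ)/def2-SVP in the gas phase, with each barrier counted from the separated molecules, wherever nothing else is named. On the barriers themselves, the blind forecast that the substituted carbon at substituted nitrogen path would have the lower barrier does not hold: the barrier in electronic energy above the separated molecules at ωB97M-V/def2-TZVP//B3LYP-D3(BJ)/def2-SVP in the gas phase on the substituted carbon at terminal nitrogen path, 20.6 kcal/mol, and that on the substituted carbon at substituted nitrogen path, 20.0 kcal/mol, are about the same.

Set side by side, the barrier in electronic energy above the separated molecules at ωB97M-V/def2-TZVP//B3LYP-D3(BJ)/def2-SVP in the gas phase of the substituted carbon at substituted nitrogen path and that of the substituted carbon at terminal nitrogen path lie 0.6 kcal/mol apart, which counts as about the same. The substituted carbon at substituted nitrogen path and the substituted carbon at terminal nitrogen path lie too close to name a winner.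

Next, the two transition states. One more convention for these notes: by bond order is meant the Wiberg bond order in the IAO basis, by charge the IAO charge, at B3LYP-D3(BJ)/def2-SVP. Where do they stand on the way from the molecules to the ring? The transition state is early in both paths. The two paths are about the same in the mean share of their change in bond order that the two forming bonds have made and the charge on N2, all at the transition state.

How evenly do the two forming bonds move on each path? The synchronicity at the transition state of the substituted carbon at terminal nitrogen path, 0.94, is larger than that at the transition state of the substituted carbon at substituted nitrogen path, 0.82. For the path with the methyl-bearing carbon on the terminal nitrogen, at the transition state of the substituted carbon at terminal nitrogen path, N2-C4 and N7-C9 are about equally far along.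

Then the charges on three of the atoms that carry the new bonds or the aryl group, path by path. The substituted carbon at substituted nitrogen path shows a charge of -0.20 e on N7 at the transition state of the substituted carbon at substituted nitrogen path, a charge of 0.03 e on C4 and a charge of -0.22 e on C9. The substituted carbon at terminal nitrogen path shows a charge of -0.18 e on N7 at the transition state of the substituted carbon at terminal nitrogen path, a charge of -0.18 e on C9 and a charge of -0.01 e on C4.

The product side comes next, for the two ring isomers drawn above. The reaction energy in electronic energy between the separate, relaxed molecules of the two sides at ωB97M-V/def2-TZVP//B3LYP-D3(BJ)/def2-SVP in the gas phase on the substituted carbon at terminal nitrogen path, -70.1 kcal/mol, and that on the substituted carbon at substituted nitrogen path, -69.3 kcal/mol, are about the same.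

I also want the pair of barriers from the level used for the geometries, to set beside the pair above. Here, the barrier in electronic energy above the separated molecules at B3LYP-D3(BJ)/def2-SVP in the gas phase on the substituted carbon at terminal nitrogen path, 14.5 kcal/mol, and that on the substituted carbon at substituted nitrogen path, 13.8 kcal/mol, are about the same.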